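Start at the reactant end of the path, with every bond still as drawn. The open-chain molecule is `C/[CH:8]=[C:9](/N)[N:1]=[C:7](N)N`. N1 is the hinge of the chain. On one side it carries C9, which bears an amino group and is doubly bonded to C8, the carbon with the methyl group. On the other side N1 is doubly bonded to C7, the carbon with two amino groups.

The product is `C[CH:8]1[N:1]2[C:7](N)(N)[C:9]21N`, a compact bicycle. It holds two three-membered rings, and these share the bond between N1 and C9. One ring is made of N1, C9 and C8, the other of N1, C9 and C7.

Reading one drawing against the other gives the list of changes. C7-C9 forms. C8-N1 forms. C9-C8 drops to a single bond, and C7-N1 drops to a single bond as well. Nothing leaves the molecule and nothing is added, so this is a pure isomerisation. The reacting atoms N1, C7, C9 and C8 form a ring of four atoms at the transition state.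

That leaves several things open. How high does the energy go on the way from the chain to the bicycle? Where on the way does the transition state lie? Which of the two new bonds has come further there? And is there any resting place between the two ends?

Two conventions come first. For the energies, barriers are counted from the minimum at the reactant end of the path; unless something else is named they are given in electronic energy, in the gas phase, at B3LYP-D3(BJ)/def2-SVP. For the bonds, by bond order is meant the Wiberg bond order in the IAO basis.

On the question of a resting place, the path has a single stage.

Now walk along the path and stop in the middle. The things to look at are the two gaps that have to close, one from C7 to C9 and one from C8 to N1, and the price paid so far. In the calculation, 50% into the stretch of the path in which the bonds change, the electronic energy at B3LYP-D3(BJ)/def2-SVP in the gas phase stands at 84.4 kcal/mol above the minimum at the reactant end of the path; C7-C9 is 1.68 Å long (bond order 0.55), C8-N1 is 2.29 Å long (0.31).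

Next comes the top of the hill. As for its place, the transition state lies at 60% of the stretch of the path in which the bonds change. The summit stands for a barrier of 88.0 kcal/mol in electronic energy above the minimum at the reactant end of the path at B3LYP-D3(BJ)/def2-SVP in the gas phase. A second energy evaluation on the same geometries returns a barrier of 86.0 kcal/mol in electronic energy above the minimum at the reactant end of the path at ωB97M-V/def2-TZVP//B3LYP-D3(BJ)/def2-SVP in the gas phase.

How do the two new bonds compare at that summit? The computed bond orders say that at the transition state, C7-C9 is further along than C8-N1. On the character of the summit, judged by how far the bond changes have come, the transition state is late.

For each new bond there is also a marker of its own along the way. For the carbon-carbon bond, C7-C9 reaches half of its change at 46% of the stretch of the path in which the bonds change. For the carbon-nitrogen bond, C8-N1 reaches half of its change at 61% of that stretch.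

What remains is the far end of the stretch. Look again at the same two distances, now inside the two small rings, and at where the energy has settled. There, 100% into the stretch of the path in which the bonds change, the electronic energy at B3LYP-D3(BJ)/def2-SVP in the gas phase stands at 62.1 kcal/mol above the minimum at the reactant end of the path; C7-C9 is 1.49 Å long (bond order 0.91), C8-N1 is 1.65 Å long (0.86).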